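I write the step down: `Fc1ccc(C[C:5]#[CH:4])cc1.C[S:7][OH:9]>>C[S@:7](/[CH:4]=[CH:5]/Cc1ccc(F)cc1)=[O:9]`. I read the left side atom by atom. C4 is the terminal carbon of the alkyne and carries its own hydrogen. C5 is the inner carbon of the alkyne and carries a methylene group, and that methylene joins a benzene ring with a fluorine on it. In the second molecule, S7 carries a methyl group and O9, and O9 carries H9. Now the right side. C4 carries S7 and keeps its hydrogen. C5 carries the former H9 and keeps the methylene group. S7 keeps its methyl group and O9. Two bonds form, C5-H9 and C4-S7, and one breaks, O9-H9. C5-C4 is triple on the left and double on the right, and S7-O9 is single on the left and double on the right.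

As drawn, from left to right, this step is a syn addition of a sulfenic acid to an alkyne over five centres, giving the vinyl sulfoxide.

One saddle point can carry several barrier numbers, and I have to name the one I mean. How high is it? What happens to that number when only the level changes, on the same structures? What happens when a continuum solvent comes in? Where does the step end?

I fix my counting now: barriers are counted from the separated molecules; unless something else is named they are given in electronic energy, in the gas phase, at ωB97M-V/def2-TZVP//B3LYP-D3(BJ)/def2-SVP. For this saddle point the calculation gives a barrier of 15.6 kcal/mol in electronic energy above the separated molecules at ωB97M-V/def2-TZVP//B3LYP-D3(BJ)/def2-SVP in the gas phase.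

Now I hold the structures and change the level alone. Level after level on the same structures (the saddle point and the minima on both sides, from B3LYP-D3(BJ)/def2-SVP), the barrier in electronic energy above the separated molecules in the gas phase reads 8.8 kcal/mol at B3LYP-D3(BJ)/def2-SVP, 16.1 kcal/mol at M06-2X/def2-TZVP, 7.9 kcal/mol at PBE0-D3(BJ)/def2-TZVP, 15.4 kcal/mol at ωB97X-D/def2-TZVP and 15.6 kcal/mol at ωB97M-V/def2-TZVP.

I take the shifts one at a time, each against the level of the geometry. To begin with, in electronic energy in the gas phase, the change from B3LYP-D3(BJ)/def2-SVP to M06-2X/def2-TZVP//B3LYP-D3(BJ)/def2-SVP raises the barrier, counted from the separated molecules, by 7.3 kcal/mol. Next, in electronic energy in the gas phase, the change from B3LYP-D3(BJ)/def2-SVP to ωB97X-D/def2-TZVP//B3LYP-D3(BJ)/def2-SVP raises the barrier, counted from the separated molecules, by 6.6 kcal/mol. Then, in electronic energy in the gas phase, the change from B3LYP-D3(BJ)/def2-SVP to PBE0-D3(BJ)/def2-TZVP//B3LYP-D3(BJ)/def2-SVP moves the barrier, counted from the separated molecules, by 0.9 kcal/mol, which counts as about the same.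

Four continuum settings remain, two for each solvent. For one solvent, at B3LYP-D3(BJ)/def2-SVP, in electronic energy, a conductor-like polarizable continuum model of acetonitrile in place of the gas phase raises the barrier, counted from the separated molecules, by 3.5 kcal/mol, and at B3LYP-D3(BJ)/def2-SVP, in electronic energy, the SMD (solvation model based on density) continuum model of acetonitrile in place of the gas phase raises the barrier, counted from the separated molecules, by 3.5 kcal/mol. For the other solvent, at B3LYP-D3(BJ)/def2-SVP, in electronic energy, a conductor-like polarizable continuum model of toluene in place of the gas phase raises the barrier, counted from the separated molecules, by 2.1 kcal/mol, and at B3LYP-D3(BJ)/def2-SVP, in electronic energy, the SMD (solvation model based on density) continuum model of toluene in place of the gas phase raises the barrier, counted from the separated molecules, by 1.8 kcal/mol.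

The last question is where the step leads. On the right stands `C[S@@](=O)/C=C/Cc1ccc(F)cc1`.

The path ends with a -15.2 kcal/mol reaction energy in electronic energy between the minima at the two ends of the path at B3LYP-D3(BJ)/def2-SVP in the gas phase.

The calculation finds a -23.9 kcal/mol reaction energy in electronic energy between the minima at the two ends of the path at ωB97M-V/def2-TZVP//B3LYP-D3(BJ)/def2-SVP in the gas phase.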